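`C[N-:2][N+:3]#[C:5]c1cc(F)cc(F)c1.FC(F)(F)[C:4]#[N:6]`

Two small molecules meet here. On one, a methyl group sits on N2, which carries the formal negative charge. Its neighbour N3 carries the formal positive charge and is triply bonded to C5, and C5 bears a phenyl ring with a fluorine atom at each of its two meta positions. On the other molecule, a trifluoromethyl group sits on C4, which is triply bonded to N6. The reaction as drawn is `C[N-:2][N+:3]#[C:5]c1cc(F)cc(F)c1.FC(F)(F)[C:4]#[N:6]>>C[n:2]1[n:3][c:5](-c2cc(F)cc(F)c2)[n:6][c:4]1C(F)(F)F`.

As drawn, from left to right, this step is a 1,3-dipolar cycloaddition of a nitrile imine to a cyano group.

The drawing names two new bonds: C5-N6 and N2-C4. The new bond from N2 goes to the carbon that bears the trifluoromethyl group, and the new bond from C5 goes to the nitrogen of the cyano group. One molecule brings three atoms in a row to the new ring and the other brings two, and the product is a five-membered ring. Each group stays where it was: the methyl group on N2, the trifluoromethyl group on C4, the fluorinated phenyl ring on C5. N3 and N6 carry no group, and C5 now stands between them. C5-N3 and N6-C4 are drawn as triple bonds in the reactants and as ring bonds in the product. The product carries no formal charges.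

From here on the account leaves the drawing and turns to the calculation. Here the level is B3LYP-D3(BJ)/def2-SVP in the gas phase, energies are told in electronic energy and a barrier is measured from the complex of the two partners, save where something else is named. The charges are IAO charges and the bond orders are of Wiberg's kind, in the IAO basis.

Look at the atoms C5, N6, N2 and C4: 2% into the stretch of the path in which the bonds change, the electronic energy at B3LYP-D3(BJ)/def2-SVP in the gas phase stands at 2.9 kcal/mol above the complex of the two partners; C5-N6 is 2.61 Å long (bond order 0.06), N2-C4 is 2.41 Å long (0.11).

Where does the transition state lie? The transition state is reached at 28% of the stretch of the path in which the bonds change.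

How high is the climb to it? The calculation gives a 4.6 kcal/mol barrier above the complex of the two partners, in electronic energy at B3LYP-D3(BJ)/def2-SVP in the gas phase, and beside it stands a 5.6 kcal/mol barrier above the complex of the two partners, in electronic energy at ωB97M-V/def2-TZVP//B3LYP-D3(BJ)/def2-SVP in the gas phase.

How much of the change in bonding has taken place at that saddle point? The two forming bonds have made 15% of their change in bond order at the transition state, on average: by that measure (under 40% early, over 60% late) it is early; where it lies on the way, in per cent of the stretch, is another measure.

What has become of C5-N6 and N2-C4 beyond the barrier? 73% into the stretch of the path in which the bonds change, the electronic energy at B3LYP-D3(BJ)/def2-SVP in the gas phase stands at 26.2 kcal/mol below the complex of the two partners; C5-N6 is 1.82 Å long (bond order 0.83), N2-C4 is 1.62 Å long (0.91).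

At 73% of that stretch the path is not yet at its end: the energy there lies 60.5 kcal/mol above the minimum at the product end of the path. The step shows a reaction energy that comes to -86.7 kcal/mol between the minima at the two ends of the path, in electronic energy at B3LYP-D3(BJ)/def2-SVP in the gas phase.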